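How far off is a forecast for this step when it is made from the drawn structures alone?

Good question, and the fair place to begin is with what the forecaster could see, and what not. It saw the drawing of the step, `C1CC1[N+:2](=[CH2:8])[O-:5].N#CC[C:6]#[CH:4]>>N#CC[C:6]1=[CH:4][O:5][N:2](C2CC2)[CH2:8]1`, together with the bonds that change. It saw no computed number of any kind. Every figure it named had to come from reasoning over the structures.

The step drawn here, read from left to right, is a 1,3-dipolar cycloaddition of a nitrone to an alkyne.

Partner A is `[CH2:8]=[N+:2]([O-:5])C1CC1`, which bears N2, O5 and C8, and partner B is `[CH:4]#[C:6]CC#N`, which bears C4 and C6.

Take a moment to read the drawing. N2 carries the cyclopropyl group and is bonded to both ends of the reacting unit, the oxygen O5 and the carbon C8. C8 is a bare methylene end with no substituent. In partner B, C4 is the terminal carbon of the triple bond and still bears its hydrogen, while C6 is the internal carbon, which carries the cyanomethyl arm. Two bonds form, C8-C6 and O5-C4, and the product carries a five-membered ring made of C6, C4, O5, N2 and C8. C8-N2 drops to a single bond and C6-C4 drops to a double bond.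

Now to the forecast itself. The forecaster reasoned that the unsubstituted C8 would be easy to reach and would keep the barrier relatively low. It assumed that the cyclopropyl group on N2 would leave the reacting ends free. The forecaster argued that pairing C8 with the substituted C6 would be the less favoured sense of addition for a terminal alkyne, and that this would put the barrier somewhat above the best case. For the geometry, the forecaster mistook C8 for the more nucleophilic end, which in a nitrone is the oxygen, and reasoned that C6 would be polarised toward accepting C8. It concluded that C8-C6 should be the shorter of the two forming bonds at the transition state and that O5-C4 should be the longer. The forecaster expected a strongly exothermic addition to the triple bond, and it expected that this would place the transition state early.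

With that laid out, we can turn to the calculation, beginning with the energies. The setting, unless another is named: electronic energy, ωB97M-V/def2-TZVP//B3LYP-D3(BJ)/def2-SVP, the gas phase, with a barrier measured from the separated molecules. Between the two ends of the path, the path runs in one stage.

How high is the pass? The method used for the geometry returns a 7.5 kcal/mol barrier at B3LYP-D3(BJ)/def2-SVP in the gas phase, in electronic energy, above the separated molecules. The energy evaluated on that geometry gives a 12.3 kcal/mol barrier at ωB97M-V/def2-TZVP//B3LYP-D3(BJ)/def2-SVP in the gas phase, in electronic energy, above the separated molecules. The blind forecast of 17.0 kcal/mol for the barrier in electronic energy above the separated molecules at ωB97M-V/def2-TZVP//B3LYP-D3(BJ)/def2-SVP in the gas phase came out 4.7 kcal/mol too high.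

And the other side of the pass? The whole step comes with a reaction energy of -53.2 kcal/mol at ωB97M-V/def2-TZVP//B3LYP-D3(BJ)/def2-SVP in the gas phase, in electronic energy, between the separate, relaxed molecules of the two sides.

Next ask what each partner pays on the way up. The calculation prices that as distortion: the electronic distortion energy of partner A at B3LYP-D3(BJ)/def2-SVP in the gas phase, 12.3 kcal/mol, and that of partner B, 11.8 kcal/mol, are about the same. Working the other way is an electronic interaction energy of -16.7 kcal/mol between the two distorted partners at the transition state at B3LYP-D3(BJ)/def2-SVP in the gas phase.

You may also ask how the frontier orbitals of the partners face each other. The gap from the HOMO of partner B to the LUMO of partner A at B3LYP-D3(BJ)/def2-SVP, 7.4 eV, is larger than the gap from the HOMO of partner A to the LUMO of partner B at B3LYP-D3(BJ)/def2-SVP, 6.2 eV.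

Now for the geometry, bond by bond. The optimised structure has C8-C6 measuring 2.16 Å at the transition state. The forecast of 2.19 Å for C8-C6 came out 0.03 Å too long, which counts as a hit. For scale, the finished bond comes to C8-C6 measuring 1.51 Å at the product end of the path. The oxygen side shows O5-C4 measuring 2.09 Å at the transition state. The forecast of 2.31 Å for O5-C4 came out 0.22 Å too long. The guess that C8-C6 would be the shorter forming bond did not hold: the shorter one is O5-C4. Its finished form comes to O5-C4 measuring 1.35 Å at the product end of the path.

Lengths are one way of looking at the saddle point, and the electrons are another. By bond order is meant the Wiberg bond order in the IAO basis, by charge the IAO charge, at B3LYP-D3(BJ)/def2-SVP. Next comes the movement of charge between the partners. Partner A has given up 0.07 e of charge at the transition state, and partner B has taken up 0.07 e of charge at the transition state.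

Then the bonds themselves. The bond order of C8-C6 at the transition state, 0.36, and that of O5-C4, 0.34, are about the same. The bonds of the starting molecules carry C8-N2 with a bond order of 1.38 at the transition state, C6-C4 with a bond order of 2.47 and N2-O5 with a bond order of 1.24. Measured against the whole path, C8-C6 stands at 36% of its change in bond order, and O5-C4 stands at 30% of its change in bond order. On average the two forming bonds stand at 33% of their change in bond order. The blind forecast that the transition state would be early holds: this is an early transition state.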